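`C=[CH:7][CH:8]=O.C=[C:5](C)[NH:4]N`

Start with the ring of four reacting atoms at the saddle point, C5, C7, C8 and N4, and read them in the reaction as you see it drawn: `C=[CH:7][CH:8]=O.C=[C:5](C)[NH:4]N>>C=[CH:7][C:5](=C)C.N[NH:4][CH:8]=O`. What changes in this step is this: a carbon-carbon bond forms, a carbon-nitrogen bond forms, a carbon-carbon bond breaks and a carbon-nitrogen bond breaks; the class of this step holds steps that start from two molecules, taken from a public data set and computed anew, that share one pattern of such changes with it. Of a structure only the changing bonds, and which of them have an atom in common, decide on membership; 10 non-hydrogen atoms is the largest member's size.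

What are the two molecules you start from? The first is acrolein, `C=[CH:7][CH:8]=O`, an aldehyde with a vinyl group on its carbonyl carbon. That carbonyl carbon is C8: it bears one hydrogen and a doubly bonded oxygen, and it is joined to C7. C7 is the inner vinyl carbon, with one hydrogen and a double bond to a methylene end. The second molecule is `C=[C:5](C)[NH:4]N`, an alkene that carries a hydrazine chain. Its C5 bears a methyl group, a double bond to a methylene end, and N4. N4 has one hydrogen and a terminal amino group.

Which bonds are lost? C8-C7 breaks and N4-C5 breaks. And what is new on the right-hand side? The new C5-C7 bond gives you isoprene, `C=[CH:7][C:5](=C)C`, in which C5 bears the vinyl group where it bore N4. The new N4-C8 bond gives you formyl hydrazine, `N[NH:4][CH:8]=O`, in which N4 bears the formyl group where it bore C5, and C8 bears N4 where it bore C7.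

One level throughout, B3LYP-D3(BJ)/def2-SVP, geometries and harmonic frequencies included; 298.15 K, ideal gases at 1 atm each; in this class two molecules meet at the saddle point; each barrier is taken from the separated molecules. Three terms lead from the electronic barrier to the free energy of activation: zero-point energy, thermal enthalpy, and minus the temperature times the entropy, each as a change. This step's barrier: 73.7 kcal/mol in electronic energy, 87.0 kcal/mol in free energy; the correction is +13.3 kcal/mol. Two molecules become one unit at the saddle point, so free motion turns into vibration: the entropy term alone comes to +14.0 kcal/mol. +13.6 kcal/mol is the median correction over 34 of the class's steps, and +12.4 kcal/mol to +15.6 kcal/mol holds four in five of them; the step told here lies inside that range. Adding 13.6 kcal/mol to the electronic barrier of each of these steps gave the one in free energy to within 2.0 kcal/mol in at least four cases in five: the margin to keep. Here: 73.7 kcal/mol plus 13.6 kcal/mol makes 87.3 kcal/mol, against 87.0 kcal/mol computed: 0.3 kcal/mol apart, inside the margin.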